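`[CH:4]#[N+:6][S-:1].COC[C:3]#[N:9]`

Read from the structures as drawn, carbon C4 of `[CH:4]#[N+:6][S-:1]` bears a single hydrogen beyond its triple bond to N6, and N6 links that carbon to the terminal sulfur S1; the formal charges are plus on N6 and minus on S1. In `COC[C:3]#[N:9]` the cyano carbon C3 bears a methylene group, and that methylene carries a methoxy group. The substituent on the reacting carbon is therefore a methoxymethyl group, with its oxygen one atom removed from C3. N9 is the terminal nitrogen of the cyano group and bears no substituent. The step is written `[CH:4]#[N+:6][S-:1].COC[C:3]#[N:9]>>COC[c:3]1[s:1][n:6][cH:4][n:9]1`. The step drawn here, read from left to right, is a 1,3-dipolar cycloaddition of a nitrile sulfide to a nitrile.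

Two bonds form between the two molecules. C4 and S1 are the ends of the three-atom chain of the nitrile sulfide, with N6 in the middle, and C3 and N9 are the two atoms of the cyano group. The end carbon C4 meets the nitrogen N9 in the new bond C4-N9, and the end sulfur S1 meets the carbon C3 in the new bond S1-C3. The pairing is thus carbon to nitrogen at one end and sulfur to carbon at the other. C4-N6 and N9-C3, each drawn as a triple bond in the reactants, lose their triple bonds in the same step. No atom leaves. What is new in `COC[c:3]1[s:1][n:6][cH:4][n:9]1` is a five-membered ring with three heteroatoms, drawn with no formal charges; C4 there bears its hydrogen, and C3 now bears the sulfur, a ring nitrogen and the methoxymethyl group.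

Counted from the separated molecules: electronic energies, gas phase, geometries from B3LYP-D3(BJ)/def2-SVP throughout. At M06-2X/def2-TZVP this step's barrier is 7.4 kcal/mol, at ωB97M-V/def2-TZVP 6.2 kcal/mol: a move by -1.2 kcal/mol. Over 32 steps of the class, computed alike, that change has a median of -1.7 kcal/mol; its middle eight tenths run from -1.9 kcal/mol to -1.0 kcal/mol: this step lies inside that span. What to allow for on a next step of this class computed alike: 0.7 kcal/mol around the barrier at M06-2X/def2-TZVP with the class's median added, as in eight of ten or more of these steps. On this step itself 7.4 kcal/mol with the median added gives 5.7 kcal/mol, 0.5 kcal/mol from the 6.2 kcal/mol at ωB97M-V/def2-TZVP: within that allowance; taken as it is, the barrier at M06-2X/def2-TZVP misses that at ωB97M-V/def2-TZVP by 1.2 kcal/mol; this step is one of the 32 steps counted.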